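`FC(F)[CH2:3][OH:7].C/[N:4]=[CH:6]/c1cccc(C#N)c1>>FC(F)[CH:3]=[O:7].C[NH:4][CH2:6]c1cccc(C#N)c1`

`FC(F)[CH2:3][OH:7].C/[N:4]=[CH:6]/C1OCCO1>>FC(F)[CH:3]=[O:7].C[NH:4][CH2:6]C1OCCO1`

The two reactions drawn here belong to one class: read from left to right, each is an uncatalysed transfer of two hydrogens from an alcohol to an imine.

The 3-cyanophenyl member and the 1,3-dioxolan-2-yl member start from the same alcohol, and that partner stays the same in every detail. Its carbon C3 carries a difluoromethyl group, the hydrogen H3 and the oxygen O7, and H7 sits on O7. The imine core also stays the same in both: N4 bears a methyl group and is double-bonded to C6. The bond changes are shared as well. Two bonds form, H3-C6 and H7-N4, and two break, H3-C3 and O7-H7. In plain terms, the carbon-bound hydrogen H3 moves from C3 to C6, and the oxygen-bound hydrogen H7 moves from O7 to N4. As drawn, C3-O7 rises to a double bond and C6-N4 drops to a single bond.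

The one group that is changed stands directly on C6, an atom that gains a bond in the reaction. The 3-cyanophenyl member carries a six-membered benzene ring there, with its cyano group further off, at the meta position. The 1,3-dioxolan-2-yl member carries a five-membered ring of three carbons and two oxygens, attached through the carbon between the two oxygens.

The alcohol ends as difluoroacetaldehyde in both members. The imine ends as a secondary amine, with the former H7 on N4 and with C6 as a methylene carbon that still holds the changed group.

Both members' barriers are counted from the separated molecules; at 1.0 kcal/mol or less a gap counts as too close to call; the kind of energy and the medium stay the same throughout: electronic energy, in the gas phase; one set of geometries, from B3LYP-D3(BJ)/def2-SVP, serves both levels.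

The barriers at B3LYP/def2-SVP are 26.5 kcal/mol for the 3-cyanophenyl member and 23.0 kcal/mol for the 1,3-dioxolan-2-yl member; between the two lies a gap of 3.5 kcal/mol, the 1,3-dioxolan-2-yl member being the lower.

At B3LYP-D3(BJ)/def2-SVP the calculation gives 19.2 kcal/mol for the 3-cyanophenyl member and 15.2 kcal/mol for the 1,3-dioxolan-2-yl member, a gap of 4.0 kcal/mol with the 1,3-dioxolan-2-yl member as the lower.

Set against B3LYP/def2-SVP, B3LYP-D3(BJ)/def2-SVP moves the 3-cyanophenyl member's barrier by -7.3 kcal/mol and the 1,3-dioxolan-2-yl member's by -7.8 kcal/mol: the gap (the 1,3-dioxolan-2-yl member's barrier less the 3-cyanophenyl member's) goes from -3.5 kcal/mol to -4.0 kcal/mol and so moves by 0.5 kcal/mol.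

Among 192 counted pairs that 189 reactions of the class form, a single barrier moves by a median of 6.5 kcal/mol, the gap of a pair by a median of 0.3 kcal/mol, signs left aside; eight of ten gaps stay within 0.9 kcal/mol; 99 of the pairs have a gap that is called at B3LYP/def2-SVP: at B3LYP-D3(BJ)/def2-SVP the order is kept in 89 of these, turned round in none and too close to call in 10; this pair is among those counted.

Turning to a further pair of the class, the gap at B3LYP/def2-SVP stands for the gap at B3LYP-D3(BJ)/def2-SVP, give or take 0.9 kcal/mol in eight cases of ten; the barriers themselves move at least twice as far: 6.5 kcal/mol in the median against 0.3 kcal/mol; how true either level is lies outside these numbers.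

Worked on this pair: a move of 0.5 kcal/mol, within the allowance of 0.9 kcal/mol; the 1,3-dioxolan-2-yl member has the lower barrier at B3LYP/def2-SVP and at B3LYP-D3(BJ)/def2-SVP alike: the order holds.

How often such an estimate holds was counted on some computed cases of the class; for further cases it may hold less often.

On the same geometries the more reliable ωB97M-V/def2-TZVP gives barriers of 30.4 kcal/mol for the 3-cyanophenyl member and 28.1 kcal/mol for the 1,3-dioxolan-2-yl member.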